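Drawn with labels on the reacting atoms, the step is `C[C:7](=O)[O:2]/[CH:3]=[N:5]/c1ccc(C#N)cc1>>C[C:7](=O)[N:5](c1ccc(C#N)cc1)[CH:3]=[O:2]`. The step drawn here, read from left to right, is a Mumm rearrangement.

On the left, C7 is the carbonyl carbon of an acetyl group, with a methyl group and a doubly bonded oxygen as two of its partners and O2 as the third. O2 is a singly bonded oxygen between C7 and C3. C3 carries one hydrogen and stands in a double bond to N5. N5 has a benzene ring as its other partner, and that ring bears a cyano group para to N5. On the right stands one molecule again, an isomer of the reactant. Its N5 is bonded to three carbons: C7 of the acetyl group, C3, and a carbon of the cyanophenyl ring. C3 is now a formyl carbon, bearing its hydrogen and O2 as a carbonyl oxygen. That nitrogen sits between two carbonyl groups, as in an imide. N5-C7 is the new bond on the product side, and O2-C7 is gone. C3-O2 rises to a double bond, and C3-N5 drops to a single bond.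

Each reaction energy is taken between the reactant and the product, each at its lowest located minimum; both levels are run on one set of geometries, from B3LYP-D3(BJ)/def2-SVP; electronic energies in the gas phase are used throughout. This step's reaction energy is -15.8 kcal/mol at B3LYP-D3(BJ)/def2-SVP and -14.2 kcal/mol at B3LYP-D3(BJ)/def2-TZVP: a shift of +1.6 kcal/mol. For this class (147 counted steps), the shift has a median of +2.1 kcal/mol, eight of ten from +1.2 kcal/mol to +2.8 kcal/mol; this step, one of those counted, lies inside that span. As to a further step of the class, the estimate of the reaction energy at B3LYP-D3(BJ)/def2-TZVP is the value at B3LYP-D3(BJ)/def2-SVP plus 2.1 kcal/mol, allowing 0.9 kcal/mol, that span's farthest reach from its median; such a margin covers the move from one level to the other and says nothing of the error left at the second. Applied to this step, the rule turns -15.8 kcal/mol into -13.7 kcal/mol (plus 2.1 kcal/mol), against -14.2 kcal/mol at B3LYP-D3(BJ)/def2-TZVP, a gap of 0.5 kcal/mol, inside the margin.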